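Right, structures first. The step as drawn is `COC[C@H:3]([CH:2]=[CH2:1])[S:5][C:7]#[N:8]>>COC/[CH:3]=[CH:2]/[CH2:1][N:8]=[C:7]=[S:5]`. I take the left side atom by atom. I begin at C3: it carries S5, a methoxymethyl group and C2. C2 is double-bonded to C1, and C1 is a terminal methylene end. S5 carries the cyano group, with C7 triple-bonded to N8.

Now the right side. N8 sits on C1 there. C7 stands between N8 and S5, double-bonded to each. C3 and C2 are joined by a double bond, and the methoxymethyl group stays on C3. C3 is a stereocentre on the left and an alkene carbon on the right.

So I can list the changes. N8-C1 forms. S5-C3 breaks. C3-C2 rises to a double bond. C2-C1 drops to a single bond. C7-S5 rises to a double bond. N8-C7 is drawn triple on the left and double on the right. One drawn bond forms and one breaks, and those are the two I will follow: N8-C1 and S5-C3.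

As drawn, from left to right, this step is a [3,3]-sigmatropic rearrangement of an allylic cyanate or thiocyanate to an isocyanate or isothiocyanate.

In the calculation, the reacting atoms form a ring of six atoms at the transition state: C1, C2, C3, S5, C7 and N8.

The drawing ends here. To follow the path I need two conventions. For the bonds, by bond order is meant the Wiberg bond order in the IAO basis. For the energies, the level here is B3LYP-D3(BJ)/def2-SVP in the gas phase and the kind of energy electronic energy, save where another is named; a barrier is measured from the minimum at the reactant end of the path.

Where does the transition state lie? The transition state is reached at 49% of the stretch of the path in which the bonds change. And how far have the bond changes come there? Judged by how far the bond changes have come at the transition state, 48% on average (under 40% early, over 60% late), the transition state is central; the per cent of the stretch says where it lies on the way, which is another measure.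

I look at N8 and C1, then at S5 and C3. 50% into the stretch of the path in which the bonds change, the electronic energy at B3LYP-D3(BJ)/def2-SVP in the gas phase stands at 18.6 kcal/mol above the minimum at the reactant end of the path; N8-C1 is 2.16 Å long (bond order 0.29), S5-C3 is 2.66 Å long (0.29). The climb comes out as a barrier above the minimum at the reactant end of the path, in electronic energy at B3LYP-D3(BJ)/def2-SVP in the gas phase that comes to 18.6 kcal/mol. Next to it I set a barrier above the minimum at the reactant end of the path, in electronic energy at ωB97M-V/def2-TZVP//B3LYP-D3(BJ)/def2-SVP in the gas phase that comes to 27.7 kcal/mol.

Do the two drawn bonds change together or one after the other? Along the path S5-C3 changes before N8-C1. Where does each reach the middle of its change? S5-C3 reaches half of its change at 36% of the stretch of the path in which the bonds change; N8-C1 reaches half of its change at 62% of that stretch. The path runs in one stage.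

I move on and check N8-C1 and S5-C3 again. 97% into the stretch of the path in which the bonds change, the electronic energy at B3LYP-D3(BJ)/def2-SVP in the gas phase stands at 1.4 kcal/mol above the minimum at the reactant end of the path; N8-C1 is 1.51 Å long (bond order 0.90), S5-C3 is 3.11 Å long (0.02). At 97% of that stretch the path is not yet at its end: the energy there lies 13.6 kcal/mol above the minimum at the product end of the path. The calculation finds a reaction energy of -12.2 kcal/mol between the minima at the two ends of the path, in electronic energy at B3LYP-D3(BJ)/def2-SVP in the gas phase. B3LYP-D3(BJ)/def2-SVP puts this step's reaction energy too low: on the same geometries ωB97M-V/def2-TZVP gives -4.0 kcal/mol.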